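`C1COC([C:1]#[N+:3][S-:5])O1.CN(C)C(=O)[C:8]#[N:9]`

The case turns on what sits beside four reacting atoms. In the first partner, C1 carries a saturated five-membered ring with two oxygen atoms and is triply bonded to N3, which bears the formal positive charge and is joined to the terminal S5, which bears the formal negative charge. In the second partner, C8 carries the carbonyl carbon of the dimethylamide group and is triply bonded to N9. The reaction as drawn is `C1COC([C:1]#[N+:3][S-:5])O1.CN(C)C(=O)[C:8]#[N:9]>>CN(C)C(=O)[c:8]1[s:5][n:3][c:1](C2OCCO2)[n:9]1`.

As drawn, from left to right, this step is a 1,3-dipolar cycloaddition of a nitrile sulfide to a cyano group.

Two bonds form, C1-N9 and S5-C8. The product holds a new five-membered ring. The dimethylamide group stays on C8, and the ring with the two oxygen atoms stays on C1. How high is the barrier to this step? In which kind of energy is that height quoted, and from which starting point is it counted? How far does the number move when either choice changes?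

Unless something else is named, barriers are counted from the separated molecules and given in electronic energy, in the gas phase, at ωB97M-V/def2-TZVP//B3LYP-D3(BJ)/def2-SVP. On this convention, the calculation finds a 2.1 kcal/mol barrier at ωB97M-V/def2-TZVP//B3LYP-D3(BJ)/def2-SVP in the gas phase, in electronic energy, above the separated molecules. Next in the sequence of energies stands a 3.0 kcal/mol barrier at ωB97M-V/def2-TZVP//B3LYP-D3(BJ)/def2-SVP in the gas phase, in electronic energy with zero-point energy, above the separated molecules. Enthalpy comes after it, with a 2.7 kcal/mol barrier at ωB97M-V/def2-TZVP//B3LYP-D3(BJ)/def2-SVP in the gas phase, in enthalpy, above the separated molecules.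

The free energy of activation is the free-energy difference between the saddle point and its starting point, the quantity that enters a rate expression. For this step the harmonic treatment yields a 16.2 kcal/mol barrier at ωB97M-V/def2-TZVP//B3LYP-D3(BJ)/def2-SVP in the gas phase, in free energy (harmonic, 1 atm), above the separated molecules. At B3LYP-D3(BJ)/def2-SVP in the gas phase, free energy (harmonic, 1 atm) in place of electronic energy raises the barrier, counted from the separated molecules, by 14.1 kcal/mol. The treatment of the low modes is the next choice, and it gives a 16.9 kcal/mol barrier at ωB97M-V/def2-TZVP//B3LYP-D3(BJ)/def2-SVP in the gas phase, in free energy (low modes after Grimme, 1 atm), above the separated molecules. The standard state is the last choice here. Under the harmonic treatment it gives a 14.3 kcal/mol barrier at ωB97M-V/def2-TZVP//B3LYP-D3(BJ)/def2-SVP in the gas phase, in free energy (harmonic, 1 M), above the separated molecules, and with the low-mode treatment it gives a 15.0 kcal/mol barrier at ωB97M-V/def2-TZVP//B3LYP-D3(BJ)/def2-SVP in the gas phase, in free energy (low modes after Grimme, 1 M), above the separated molecules.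

From where, then, does the count begin? The two partners also form a complex, and this minimum at the reactant end of the path is a second possible zero. The same saddle point carries a 12.5 kcal/mol barrier at ωB97M-V/def2-TZVP//B3LYP-D3(BJ)/def2-SVP in the gas phase, in electronic energy, above the complex of the two partners. Beside it stands a 13.3 kcal/mol barrier at ωB97M-V/def2-TZVP//B3LYP-D3(BJ)/def2-SVP in the gas phase, in free energy (harmonic, 1 atm), above the complex of the two partners. Counted from the complex of the two partners the barrier in electronic energy at B3LYP-D3(BJ)/def2-SVP in the gas phase is 13.4 kcal/mol higher than counted from the separated molecules. Keep basis-set superposition in mind: with a double-zeta basis, partners that sit close use each other's basis functions, so the complex and the saddle point both come out a few kcal/mol too low relative to the separated molecules.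

The path ends at the product. The step has a -52.9 kcal/mol reaction energy at ωB97M-V/def2-TZVP//B3LYP-D3(BJ)/def2-SVP in the gas phase, in electronic energy, between the minima at the two ends of the path. The same step shows a -45.8 kcal/mol reaction energy at B3LYP-D3(BJ)/def2-SVP in the gas phase, in electronic energy, between the minima at the two ends of the path.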